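Start with a ring of five atoms, the reacting atoms at the saddle point of this step: `c1ccc([N-:9][N+:1]#[CH:6])cc1.C[C:8]#[C:3]C(F)F>>C[c:8]1[n:9](-c2ccccc2)[n:1][cH:6][c:3]1C(F)F`. The step drawn here, read from left to right, is a 1,3-dipolar cycloaddition of a nitrile imine to an alkyne. What can you read off the drawing? On the left, C6 carries a hydrogen and is bound to N1, N1 is bound to N9, and N9 carries the phenyl ring; N1 bears the positive formal charge and N9 the negative one. In the alkyne, C8 carries the methyl group and C3 the difluoromethyl group. Which bonds must form? C6-C3 forms, and N9-C8 forms, and the product has a five-membered ring.

The saddle point and the minima on both sides were optimised at B3LYP-D3(BJ)/def2-SVP, and every other level here is a single point on those structures. So how high is the barrier at each level? And how far does each value differ from the one at the geometry's own level?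

Energies are given in electronic energy at B3LYP-D3(BJ)/def2-SVP in the gas phase and a barrier is counted from the complex of the two partners, unless something else is named. The calculation finds a barrier that comes to 8.4 kcal/mol in electronic energy above the complex of the two partners at B3LYP-D3(BJ)/def2-SVP in the gas phase for this step. What does the other basis set give? You get a barrier that comes to 9.2 kcal/mol in electronic energy above the complex of the two partners at B3LYP-D3(BJ)/def2-TZVP//B3LYP-D3(BJ)/def2-SVP in the gas phase. Now take a second functional, and the step shows a barrier that comes to 11.7 kcal/mol in electronic energy above the complex of the two partners at M06-2X/def2-TZVP//B3LYP-D3(BJ)/def2-SVP in the gas phase. With a third functional, you arrive at a barrier that comes to 10.5 kcal/mol in electronic energy above the complex of the two partners at ωB97M-V/def2-TZVP//B3LYP-D3(BJ)/def2-SVP in the gas phase.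

What about the two ends of the path? For the whole step, you start from a -102.2 kcal/mol reaction energy in electronic energy between the minima at the two ends of the path at B3LYP-D3(BJ)/def2-SVP in the gas phase. The other basis set gives a -95.6 kcal/mol reaction energy in electronic energy between the minima at the two ends of the path at B3LYP-D3(BJ)/def2-TZVP//B3LYP-D3(BJ)/def2-SVP in the gas phase. The second functional comes out with a -102.3 kcal/mol reaction energy in electronic energy between the minima at the two ends of the path at M06-2X/def2-TZVP//B3LYP-D3(BJ)/def2-SVP in the gas phase. The third functional yields a -106.5 kcal/mol reaction energy in electronic energy between the minima at the two ends of the path at ωB97M-V/def2-TZVP//B3LYP-D3(BJ)/def2-SVP in the gas phase.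

Now back to the barrier, and you can set each level against the geometry's own, in the same order. From B3LYP-D3(BJ)/def2-SVP to B3LYP-D3(BJ)/def2-TZVP//B3LYP-D3(BJ)/def2-SVP the barrier, counted from the complex of the two partners, moves by 0.8 kcal/mol: the two values count as about the same; both barriers are in electronic energy in the gas phase. Next, from B3LYP-D3(BJ)/def2-SVP to M06-2X/def2-TZVP//B3LYP-D3(BJ)/def2-SVP the barrier, counted from the complex of the two partners, rises by 3.3 kcal/mol; both barriers are in electronic energy in the gas phase. Finally, from B3LYP-D3(BJ)/def2-SVP to ωB97M-V/def2-TZVP//B3LYP-D3(BJ)/def2-SVP the barrier, counted from the complex of the two partners, rises by 2.1 kcal/mol; both barriers are in electronic energy in the gas phase.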